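`Fc1ccc([C:3]#[N+:8][CH2-:1])cc1.C[CH:6]=[O:5]`

What stays the same? One partner is identical in both reactions: `[CH2-:1][N+:8]#[C:3]c1ccc(F)cc1`. It has a methylene end, C1, with a formal negative charge. C1 is bonded to N8, which has a formal positive charge, and N8 is bonded to C3. C3 carries the fluorinated benzene ring. The second partner holds a carbon-oxygen double bond between C6 and O5. In the methyl member it is `CC=O`, and in the hydrogen member it is `C=O`. I write out the methyl member in full: `Fc1ccc([C:3]#[N+:8][CH2-:1])cc1.C[CH:6]=[O:5]>>C[C@H:6]1[C:3](c2ccc(F)cc2)=[N:8][CH2:1][O:5]1`.

Two bonds form, C3-C6 and C1-O5. C6-O5 drops to a single bond, and C3-N8 drops from a triple to a double bond. The drawn product holds a five-membered ring.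

Now the one change. The group on C6 is either hydrogen or methyl. C6 gains a bond, and the group sits directly on that reacting atom. What does the swap do to the barrier? Which new bond responds at the transition state: the one at C6, or the one at its neighbour O5?

I need the energy convention now. Unless something else is named, barriers are counted from the separated molecules and given in electronic energy, in the gas phase, at ωB97M-V/def2-TZVP//B3LYP-D3(BJ)/def2-SVP. For the swap on C6, from the hydrogen member to the methyl member the barrier in electronic energy above the separated molecules at ωB97M-V/def2-TZVP//B3LYP-D3(BJ)/def2-SVP in the gas phase goes up by 4.0 kcal/mol, from -2.8 kcal/mol to 1.2 kcal/mol.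

Next, the two transition states. By bond order is meant the Wiberg bond order in the IAO basis, by charge the IAO charge, at B3LYP-D3(BJ)/def2-SVP. I place them on the path straight away: the transition state is early in both members.

I start at the changed carbon, C6. The new bond there is C3-C6. The two members are about the same in the C3-C6 distance and the charge on C3, all at the transition state.

Then I turn to the other new bond, C1-O5. C1-O5 at the transition state of the methyl member, 2.41 Å, is shorter than that bond at the transition state of the hydrogen member, 2.52 Å. In the methyl member, which of the two bonds has come further? At the transition state of the methyl member, C1-O5 is less advanced than C3-C6.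

Now the charges, beginning with the carbon that carries the group. The charge on C6 at the transition state of the methyl member, 0.20 e, is more positive than that at the transition state of the hydrogen member, 0.07 e. I check its partner atom too. At O5, the methyl member shows a charge of -0.50 e on O5 at the transition state of the methyl member, and the hydrogen member shows a charge of -0.48 e on O5 at the transition state of the hydrogen member.

I look at where the step ends, with the ring closed in both members. The reaction energy in electronic energy between the separate, relaxed molecules of the two sides at ωB97M-V/def2-TZVP//B3LYP-D3(BJ)/def2-SVP in the gas phase for the hydrogen member, -67.3 kcal/mol, is lower than that for the methyl member, -61.9 kcal/mol.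

I go back to the two barriers once more. The barrier in electronic energy above the separated molecules at B3LYP-D3(BJ)/def2-SVP in the gas phase for the hydrogen member, -4.9 kcal/mol, is lower than that for the methyl member, -0.7 kcal/mol.

Does the C1-O5 distance at the transition state go along with the barrier here?

In this pair the lower barrier in electronic energy above the separated molecules at ωB97M-V/def2-TZVP//B3LYP-D3(BJ)/def2-SVP in the gas phase goes with the longer C1-O5 distance at the transition state.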